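Question: which bonds change in the step `C/[CH:2]=[CH:4]/N.[H]/N=[CH:6]/[O:3]N>>[H]/N=[CH:6]/[CH:4](N)[CH:2](C)[O:3]N`, and what does its barrier say about a next step of its class?

The steps classed with this one are steps that start from two molecules, taken from a public data set and computed anew; they share one pattern of bonds with it: a carbon-carbon bond forms, a carbon-oxygen bond forms, a carbon-oxygen bond breaks and a carbon-carbon double bond becomes a single bond. Membership goes by the changing bonds and by which of them share an atom, not by what else the molecules bear; the largest member has 10 non-hydrogen atoms.

In `C/[CH:2]=[CH:4]/N` the double bond joins C2, which bears a methyl group and a hydrogen, to C4, which bears an amino group and a hydrogen. In `[H]/N=[CH:6]/[O:3]N` the reacting carbon C6 bears a hydrogen, has a double bond to an imine nitrogen with a hydrogen of its own, and is singly bonded to O3. O3 has one further neighbour, the nitrogen of an amino group. Two bonds form in this step. C4-C6 forms, joining the amino-bearing carbon of the double bond to the imine carbon. C2-O3 forms, joining the methyl-bearing carbon of the double bond to the oxygen. One bond breaks: C6-O3 breaks, parting the imine carbon from the oxygen. C4-C2 drops to a single bond. At the saddle point the reacting atoms C2, C4, C6 and O3 form a ring of four atoms. In the product C4 now bears the amino group, a hydrogen and the imine carbon, and C2 bears the methyl group, a hydrogen and the oxygen with its amino group.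

Electronic energies in the gas phase, barriers from the separated molecules; both levels on geometries from B3LYP-D3(BJ)/def2-SVP. 66.2 kcal/mol at M06-2X/def2-TZVP, 63.6 kcal/mol at ωB97M-V/def2-TZVP: this step's barrier moves by -2.6 kcal/mol between the two. The class's own record, 179 steps computed alike: a median move of -2.8 kcal/mol, eight of ten from -4.1 kcal/mol to -1.7 kcal/mol: this step lies inside that span. For a next step computed alike expect the barrier at ωB97M-V/def2-TZVP within 1.3 kcal/mol of its barrier at M06-2X/def2-TZVP plus the class's median: eight of ten or more of the counted steps lay inside. With nothing added this step's barriers at M06-2X/def2-TZVP and at ωB97M-V/def2-TZVP lie 2.6 kcal/mol apart; the class's median added gives a sum of 63.4 kcal/mol, 0.2 kcal/mol away: within the allowance. This step is itself among the 179 steps counted.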